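Start at the reactant end of the path, before any bond has started to change. The reaction as drawn: `CC(=O)OCc1cc[n:8][c:2]([N:3]=[N+:7]=[N-:1])c1>>CC(=O)OCc1cc[n:8]2[c:2](c1)[n:3][n:7][n:1]2`. As drawn, from left to right, this step is an azide-tetrazole ring closure.

Reactant first: `CC(=O)OCc1cc[n:8][c:2]([N:3]=[N+:7]=[N-:1])c1` is a pyridine carrying two substituents. Its one ring is six-membered, made of five carbons and one nitrogen. That nitrogen is N8. One ring neighbour of N8 is an unsubstituted ring carbon, and the other is C2, the ring carbon holding the azide group. So the azide stands directly next to the ring nitrogen, and N8 itself carries no substituent. The chain runs C2, N3, N7, N1. N3 is the nitrogen bound to the ring, N7 is the middle nitrogen with the formal positive charge, and N1 is the terminal nitrogen with the formal negative charge. C2-N3 is drawn as a single bond, N7-N1 as a double bond.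

The second substituent is an acetoxymethyl group: a methylene carbon on the ring, an oxygen on that carbon, an acetyl group on the oxygen. It stands on the ring carbon three ring bonds away from N8, whichever way round the ring you count. One unsubstituted ring carbon lies between that position and C2. The group is bonded to none of the reacting atoms, and it stays on the same ring carbon from reactant to product.

Now the change. N8-N1 forms, joining the ring nitrogen to the terminal nitrogen of the azide chain. That is the one new bond, and as drawn no bond breaks: every atom keeps the neighbours it had, and N8 and N1 gain each other. C2-N3 gains double-bond character. N7-N1, double in the open chain, ends up as a bond inside the new ring.

Product: `CC(=O)OCc1cc[n:8]2[n:1][n:7][n:3][c:2]2c1` has two fused rings, the original six-membered ring and a new five-membered ring made of four nitrogens and one carbon. The atoms shared by both rings are N8 and C2. The new ring runs N8, C2, N3, N7, N1 and back to N8. The product is drawn with no formal charges.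

At B3LYP-D3(BJ)/def2-SVP in the gas phase: electronic energies, counted from the minimum at the reactant end of the path; a bond's progress is the share made of its change in Wiberg bond order between the path's two ends. 20.5 kcal/mol is the barrier, +1.3 kcal/mol the reaction energy. The saddle point in numbers: N8-N1 1.98 Å (bond order 0.45). The 382 steps of its class, computed alike, have a median of 36% for how far the forming bond has come at the saddle point, and eight of ten lie between 23% and 39%; here it is 37%: this step lies inside that span. Up to a reaction energy of +0.9 kcal/mol, their median, these steps make up the half with the lower reaction energies, with saddle points at a median of 25%; the other half at 38%: in this class the bonds have come less far at the saddle points of the steps with the lower reaction energies; this step is of the half with the higher reaction energies. Three classes, computed alike and ordered by their median reaction energies, each with that median and, behind it, the median of how far the bonds have come at its saddle points: an epoxidation of an alkene by a peracid (the Prilezhaev reaction), 120 steps: -52.6 kcal/mol, 28%; a 1,3-dipolar cycloaddition of an azimine to an alkene, 45 steps: -26.9 kcal/mol, 39%; this step's class, 382 steps: +0.9 kcal/mol, 36%. In this step's class the bonds have come within 13 points of the class's median in eight of ten or more of the steps: so much to allow for on a next step of the class; less far the lower that next step's reaction energy. With the geometries unchanged, a better level, ωB97M-V/def2-TZVP, gives this step a reaction energy of -4.3 kcal/mol. In electronic energy the step is therefore downhill, not uphill. At ωB97M-V/def2-TZVP the median reaction energy for this step's class would be about -5 kcal/mol in place of +0.9 kcal/mol, so over half of the steps counted for it are downhill, not uphill.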